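What does exchanging the 2-furyl group of the aldehyde for a methoxymethyl group do to the endo cycloaddition with a methylthio diene?

The 2-furyl member is drawn as `CS/[CH:4]=[CH:2]/[CH:5]=[CH2:8].c1coc(C[CH:7]=[O:3])c1>>CS[C@@H:4]1[CH:2]=[CH:5][CH2:8][O:3][C@@H:7]1Cc1ccco1`, and the methoxymethyl member joins the same diene to the aldehyde `COCC[CH:7]=[O:3]`. In both, the methylthio group sits on C4, C8 is a methylene end, and the aldehyde carbon C7 carries a methylene group. The changed group stands on that methylene, one carbon away from C7, and on no atom that gains a bond. C4-C7 and C8-O3 form, and a six-membered ring closes with O3 in it. C2-C5 rises to a double bond, and C4-C2, C5-C8 and C7-O3 each drop to a single bond.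

From the structures one would expect the two aldehydes to behave nearly alike at C7, since a methylene should insulate either group from the carbonyl. The forecaster reasoned that any gap should come from secondary contacts in the transition state. The forecaster expected the flat 2-furyl ring to make weak contacts over the diene in a compact transition state. It thought the floppier methoxymethyl chain would give up conformational freedom for any such contact. The forecaster concluded that the 2-furyl member would have the lower barrier, and it guessed at the gap as well.

What follows is electronic energy at ωB97M-V/def2-TZVP on geometries from B3LYP-D3(BJ)/def2-SVP in the gas phase, with each barrier counted from the separated molecules, wherever nothing else is named. The blind forecast that the 2-furyl member would have the lower barrier holds: the barrier in electronic energy above the separated molecules at ωB97M-V/def2-TZVP//B3LYP-D3(BJ)/def2-SVP in the gas phase for the methoxymethyl member, 27.1 kcal/mol, is higher than that for the 2-furyl member, 25.3 kcal/mol. As to the size of the gap, the blind forecast of 0.9 kcal/mol for the gap by which the 2-furyl member would lie below the other, both barriers taken in electronic energy above the separated molecules at ωB97M-V/def2-TZVP//B3LYP-D3(BJ)/def2-SVP in the gas phase, came out 0.9 kcal/mol too small, which counts as a hit. In the calculation, the barrier in electronic energy above the separated molecules at ωB97M-V/def2-TZVP//B3LYP-D3(BJ)/def2-SVP in the gas phase of the methoxymethyl member lies 1.8 kcal/mol above that of the 2-furyl member.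

Each member's transition state is endo, with the reacting atoms in a ring of six. The question now goes to C4-C7, which ends at C7 beside the methylene that bears the changed group, and then to C8-O3. By bond order is meant the Wiberg bond order in the IAO basis, by charge the IAO charge, at B3LYP-D3(BJ)/def2-SVP. On these two bonds and their atoms, the two members are about the same in the mean share of their change in bond order that the two forming bonds have made, the charge on C4, the charge on C8, the charge on C7, the charge on O3 and the synchronicity, all at the transition state. As for the position along the path, the transition state is central in both members.

The step ends at the ring `CS[C@@H]1C=CCO[C@@H]1Cc1ccco1` for the 2-furyl member and at `COCC[C@@H]1OCC=C[C@@H]1SC` for the methoxymethyl member. Between the two sides of the step, the reaction energy in electronic energy between the separate, relaxed molecules of the two sides at ωB97M-V/def2-TZVP//B3LYP-D3(BJ)/def2-SVP in the gas phase for the methoxymethyl member, -26.2 kcal/mol, is higher than that for the 2-furyl member, -28.6 kcal/mol. For comparison, the barrier in electronic energy above the separated molecules at B3LYP-D3(BJ)/def2-SVP in the gas phase for the methoxymethyl member, 21.1 kcal/mol, is higher than that for the 2-furyl member, 19.9 kcal/mol.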